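Could you take me through `CC(C)(C)[C:6]#[N+:7][S-:5].FC(F)(F)[C:4]#[CH:3]>>CC(C)(C)[c:6]1[n:7][s:5][cH:3][c:4]1C(F)(F)F`: which bonds have to be made, and which have to be broken?

The bonds to be made are C6-C4 and S5-C3. The step drawn here, read from left to right, is a 1,3-dipolar cycloaddition of a nitrile sulfide to an alkyne.

Let us take the left side one molecule at a time. The nitrile sulfide `CC(C)(C)[C:6]#[N+:7][S-:5]` is a chain of three atoms, C6, N7 and S5. C6 is triply bonded to N7, which bears a formal positive charge, and S5, bonded to N7 alone, bears a formal negative charge. C6 also carries a tert-butyl group. Its partner, `[CH:3]#[C:4]C(F)(F)F`, is a terminal alkyne with a triple bond between C3 and C4; C3 carries a hydrogen atom and C4 a trifluoromethyl group.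

On the right stands `CC(C)(C)[c:6]1[n:7][s:5][cH:3][c:4]1C(F)(F)F`, an isothiazole: a five-membered ring that runs C6, N7, S5, C3, C4 and carries no formal charge. As for what is gone, no atom leaves its partner, and no pair of bonded atoms is parted. C6-N7 and C4-C3 stand as triple bonds on the left and as ring bonds on the right.

Each reaction energy is taken between the separate, relaxed molecules of the two sides; the comparison is of electronic energies in the gas phase; both levels are run on one set of geometries, from B3LYP-D3(BJ)/def2-SVP. This step's reaction energy reads -76.2 kcal/mol at B3LYP/def2-SVP and -85.2 kcal/mol at B3LYP-D3(BJ)/def2-SVP: the reaction energy shifts by -9.0 kcal/mol. For this class (396 counted steps), the shift has a median of -8.8 kcal/mol, eight of ten from -10.6 kcal/mol to -7.0 kcal/mol; among those counted, this step lies inside that span. As to a further step of the class, take 8.8 kcal/mol off its reaction energy at B3LYP/def2-SVP to estimate the one at B3LYP-D3(BJ)/def2-SVP, with a margin of 1.8 kcal/mol, that span's farthest reach from its median; what the margin covers is the shift's spread among the counted steps, not the error of either level. Applied to this step, the rule turns -76.2 kcal/mol into -85.0 kcal/mol (less 8.8 kcal/mol); the value computed at B3LYP-D3(BJ)/def2-SVP is -85.2 kcal/mol, a gap of 0.2 kcal/mol, inside the margin.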